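`[Pd+:3](<-[OH:2][B-:1]1([c:5]2ccc(F)cc2)OCCO1)([c:4]1c2c(ncn1)sc(c2C)C(OCC)=O)<-[P:6](C(C)(C)C)(c1ccccc1-c1ccccc1)C(C)(C)C`

Both sides of this step keep the same frame: Pd3 holds C4 of the fused thienopyrimidine, which carries the methyl group and the ethyl ester, along with P6 and O2, and B1 keeps its dioxaborolane ring and its bond to O2. Here is the step: `[Pd+:3](<-[OH:2][B-:1]1([c:5]2ccc(F)cc2)OCCO1)([c:4]1c2c(ncn1)sc(c2C)C(OCC)=O)<-[P:6](C(C)(C)C)(c1ccccc1-c1ccccc1)C(C)(C)C>>[Pd:3]([c:5]1ccc(F)cc1)(<-[OH:2][B:1]1OCCO1)(<-[P:6](C(C)(C)C)(C(C)(C)C)c1ccccc1-c1ccccc1)[c:4]1ncnc2c1c(c(s2)C(=O)OCC)C`

The drawing shows a transmetalation from a bound boronate. Reading the starting side, O2 is a hydroxy oxygen that gives its electrons to Pd3 and is also bonded to B1, and B1 has four bonds, the last one going to the para-fluorophenyl ring through C5. Both energies and geometries come from OrbMol v2, a neural network potential. That fluorinated ring is the group that travels. Pd3-C5 forms and C5-B1 breaks. On the final side B1 is left with its ring and O2, and the fluorinated ring sits on palladium beside the heteroaryl group. The phosphine is biphenylyl di-tert-butylphosphine, bound through P6.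

The drawing leaves a few things open. How far has C5 already reached toward Pd3 at the start? How much has the bond to B1 stretched by the saddle point? How do the groups sit around Pd3 there, and what does the whole move cost?

At the start C5 is bound to B1 and already reaches the fourth site on Pd3. Pd3-C5 runs from 2.34 Å through 2.14 Å at the saddle to 2.04 Å. C5-B1 is 1.64 Å at the start and 1.99 Å in the transition structure. Now the oxygen bridge: B1-O2 reads 1.45 Å at the saddle point, against 1.55 Å at the start and 1.38 Å at the end. Pd3-O2 is 2.13 Å at the start and 2.18 Å at the saddle. The heteroaryl group on palladium gives a steady reference: Pd3-C4 is 1.96 Å at the start, 1.96 Å in the transition structure and 1.97 Å at the end. Around Pd3, C5 faces P6 and O2 faces C4 in the transition state. The angle C4-Pd3-O2 reads 162° at the saddle, against 166° at the start and 157° at the end. The potential approximates ωB97M-V with def2-TZVPD. Now for the energies of the three points. Barriers start from the starting form, as gas-phase electronic energy. This step has an 8.0 kcal/mol barrier. The path began from one initial conformer. Counted from the start, the final form is 5.2 kcal/mol lower. The final form faces a return barrier of 13.2 kcal/mol. Only this step of the coupling was computed, starting from the bound boronate.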